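The first thought on seeing `C[C:7](C)=[S+:9][O-:2].CO/[CH:5]=[CH:4]/C=O>>CO[C@@H:5]1[C:7](C)(C)[S:9][O:2][C@H:4]1C=O` is of a new ring closing across a carbon-carbon double bond. As drawn, from left to right, this step is a 1,3-dipolar cycloaddition of a sulfine (a thiocarbonyl oxide) to an alkene. Partner A is `C[C:7](C)=[S+:9][O-:2]`, which bears O2, C7 and S9, and partner B is `CO/[CH:5]=[CH:4]/C=O`, which bears C4 and C5.

In partner A, C7 carries two methyl groups and a double bond to S9, S9 bears a formal positive charge, and O2 bears a formal negative charge. In partner B, C5 carries a methoxy group, C4 carries an aldehyde group, and a double bond joins C5 to C4. In the product, C7, S9, O2, C4 and C5 make up a five-membered ring. Two bonds form, C7-C5 and O2-C4. C7-S9 drops to a single bond and C5-C4 drops to a single bond. S9 and O2 stay bonded to each other in the ring, C7 stays bonded to S9, and both methyl groups stay on C7. The methoxy group ends up on the ring carbon bonded to C7, and the aldehyde group on the ring carbon bonded to O2. The path treated here is exo, with the aldehyde carbonyl group s-cis to the C5-C4 double bond.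

The forecaster pictured the sulfine as a dipole with C7 and O2 as its terminal atoms. The forecaster reasoned that the methoxy group and the aldehyde group would leave C5 with partial positive character and make C4 the electron-rich end. It thought of C7 as the nucleophilic terminus of the dipole. The forecaster concluded that C7-C5 should lead and that O2-C4 should trail as the weaker contact. The two methyl groups on C7 and the methoxy group on C5 were expected to stretch the C7-C5 distance somewhat. The oxygen-carbon distance was expected to be clearly the longer of the two. The forecaster judged that a sulfine should be a reasonably reactive dipole and that the aldehyde group should activate the alkene. It expected the two methyl groups on C7 and the lost conjugation of partner B to add somewhat to the barrier. The forecaster concluded that the barrier should be moderate. The forecaster concluded that the transition state should lie early because the leading bond should be long at that point and the trailing bond longer and because the ring closure should release much energy.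

The calculation begins at the saddle point. The path runs in one stage, and the optimised structure has a single imaginary frequency of 498i cm-1. Its geometry shows C7-C5 measuring 2.02 Å at the transition state. The forecast of 2.22 Å for C7-C5 is 0.20 Å longer than the calculated value. The closed ring has C7-C5 measuring 1.56 Å at the product end of the path. Turning to the oxygen end of the new ring, the saddle point has O2-C4 measuring 2.19 Å at the transition state. The forecast of 2.60 Å for O2-C4 is 0.41 Å longer than the calculated value. The product carries O2-C4 measuring 1.43 Å at the product end of the path. C7-C5 makes up 75% of the stretching of the two forming bonds in the imaginary mode, and O2-C4 makes up 25% of the stretching of the two forming bonds in the imaginary mode.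

To follow how far the bonds have come, by bond order is meant the Wiberg bond order in the IAO basis, by charge the IAO charge, at B3LYP-D3(BJ)/def2-SVP. The saddle point carries C7-C5 with a bond order of 0.51 at the transition state and O2-C4 with a bond order of 0.32. Also present are C7-S9 with a bond order of 1.14, C5-C4 with a bond order of 1.30 and S9-O2 with a bond order of 1.15. At the transition state, O2-C4 is less advanced than C7-C5. Along the path C7-C5 changes before O2-C4. C7-C5 has covered 54% of the way to its product bond order at the transition state, and O2-C4 has covered 34% of the way to its product bond order. On average the two forming bonds stand at 44% of their change in bond order. The blind forecast that the transition state would be early does not hold: the saddle point is central.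

Charge between the partners comes next. Partner A has taken up 0.03 e of charge at the transition state, and partner B has given up 0.03 e of charge at the transition state. The oxygen terminus goes from -0.82 e on O2 at the reactant end of the path to -0.68 e on O2 at the transition state.

Energies remain, and unless something else is named, an energy here is an electronic energy at M06-2X/def2-TZVP on geometries from B3LYP-D3(BJ)/def2-SVP in the gas phase, and a barrier is counted from the separated molecules. The frontier orbitals include the HOMO of partner A at -6.4 eV at B3LYP-D3(BJ)/def2-SVP and the LUMO of partner B at -1.4 eV at B3LYP-D3(BJ)/def2-SVP. The counterpart pair is the HOMO of partner B at -6.7 eV at B3LYP-D3(BJ)/def2-SVP and the LUMO of partner A at -1.8 eV at B3LYP-D3(BJ)/def2-SVP. The gap from the HOMO of partner A to the LUMO of partner B at B3LYP-D3(BJ)/def2-SVP, 5.0 eV, and the gap from the HOMO of partner B to the LUMO of partner A at B3LYP-D3(BJ)/def2-SVP, 5.0 eV, are about the same. The whole step carries a reaction energy of -21.3 kcal/mol in electronic energy between the separate, relaxed molecules of the two sides at M06-2X/def2-TZVP//B3LYP-D3(BJ)/def2-SVP in the gas phase.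

Two continuum media give a further view of the climb. Going from the gas phase to the SMD (solvation model based on density) continuum model of toluene at B3LYP-D3(BJ)/def2-SVP, in electronic energy, raises the barrier, counted from the separated molecules, by 2.9 kcal/mol. Going from the gas phase to the SMD (solvation model based on density) continuum model of acetonitrile at B3LYP-D3(BJ)/def2-SVP, in electronic energy, raises the barrier, counted from the separated molecules, by 4.6 kcal/mol.

The height of the climb is the last question. Keeping the structures of the saddle point and of the minima on both sides as B3LYP-D3(BJ)/def2-SVP gave them, the barrier in electronic energy above the separated molecules in the gas phase is 16.9 kcal/mol at B3LYP-D3(BJ)/def2-SVP, 28.4 kcal/mol at B3LYP/6-31G(d), 19.5 kcal/mol at M06-2X/6-31G(d), 27.0 kcal/mol at PBE0-D3(BJ)/def2-TZVP and 29.9 kcal/mol at M06-2X/def2-TZVP. The blind forecast of 13.5 kcal/mol for the barrier in electronic energy above the separated molecules at M06-2X/def2-TZVP//B3LYP-D3(BJ)/def2-SVP in the gas phase lies 16.4 kcal/mol under the calculated value.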